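In `Br[C:7]([CH:6]=[CH2:5])=[CH2:3].CC(C)(C)OC[CH:2]=[O:1]>>CC(C)(C)OC[C@@H:2]1[CH2:5][CH:6]=[C:7](Br)[CH2:3][O:1]1`, two new bonds have to form: C5-C2 and C3-O1. Nothing else can close the ring drawn in the product, which runs through O1, C2, C5, C6, C7 and C3 and has six atoms. Three drawn double bonds are given up: C2-O1 drops to a single bond, C7-C3 drops to a single bond, and C5-C6 drops to a single bond. C6-C7 rises to a double bond, and the bromine stays on C7. As drawn, from left to right, this step is a hetero-Diels-Alder reaction of a diene with a heterodienophile.

What has to be known before any energy can be trusted? The first thing is where the structures came from. The saddle point and the minima on both sides were optimised at B3LYP-D3(BJ)/def2-SVP, and every other level here is a single point on those structures. The transition state is endo, with the reacting atoms in a ring of six atoms. How high is that saddle point, and how far does the number differ from level to level?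

For what follows, the level is B3LYP-D3(BJ)/def2-SVP in the gas phase, the energies are given in electronic energy and a barrier is counted from the separated molecules, unless something else is named. The geometry's own level yields a 17.2 kcal/mol barrier above the separated molecules, in electronic energy at B3LYP-D3(BJ)/def2-SVP in the gas phase. With only the basis set exchanged, the same structures carry a 21.6 kcal/mol barrier above the separated molecules, in electronic energy at B3LYP-D3(BJ)/def2-TZVP//B3LYP-D3(BJ)/def2-SVP in the gas phase. A different functional and basis set bring a 19.4 kcal/mol barrier above the separated molecules, in electronic energy at M06-2X/6-31G(d)//B3LYP-D3(BJ)/def2-SVP in the gas phase. The next single point brings a 23.1 kcal/mol barrier above the separated molecules, in electronic energy at ωB97M-V/def2-TZVP//B3LYP-D3(BJ)/def2-SVP in the gas phase. The last of them brings a 24.1 kcal/mol barrier above the separated molecules, in electronic energy at ωB97X-D/def2-TZVP//B3LYP-D3(BJ)/def2-SVP in the gas phase.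

And the two ends of the step, what lies between them? The geometry's own level yields a reaction energy that comes to -30.3 kcal/mol between the separate, relaxed molecules of the two sides, in electronic energy at B3LYP-D3(BJ)/def2-SVP in the gas phase. The basis set exchange brings a reaction energy that comes to -23.2 kcal/mol between the separate, relaxed molecules of the two sides, in electronic energy at B3LYP-D3(BJ)/def2-TZVP//B3LYP-D3(BJ)/def2-SVP in the gas phase. The next single point carries a reaction energy that comes to -36.6 kcal/mol between the separate, relaxed molecules of the two sides, in electronic energy at M06-2X/6-31G(d)//B3LYP-D3(BJ)/def2-SVP in the gas phase. Then comes a reaction energy that comes to -30.4 kcal/mol between the separate, relaxed molecules of the two sides, in electronic energy at ωB97M-V/def2-TZVP//B3LYP-D3(BJ)/def2-SVP in the gas phase. The last single point carries a reaction energy that comes to -29.4 kcal/mol between the separate, relaxed molecules of the two sides, in electronic energy at ωB97X-D/def2-TZVP//B3LYP-D3(BJ)/def2-SVP in the gas phase.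

How large is each gap in the barrier, measured against the level that found the structures? Taking the levels in the same order, from B3LYP-D3(BJ)/def2-SVP to B3LYP-D3(BJ)/def2-TZVP//B3LYP-D3(BJ)/def2-SVP the barrier, counted from the separated molecules, rises by 4.4 kcal/mol; both barriers are in electronic energy in the gas phase. For the next pair, from B3LYP-D3(BJ)/def2-SVP to M06-2X/6-31G(d)//B3LYP-D3(BJ)/def2-SVP the barrier, counted from the separated molecules, rises by 2.2 kcal/mol; both barriers are in electronic energy in the gas phase. For the third pair, from B3LYP-D3(BJ)/def2-SVP to ωB97M-V/def2-TZVP//B3LYP-D3(BJ)/def2-SVP the barrier, counted from the separated molecules, rises by 5.9 kcal/mol; both barriers are in electronic energy in the gas phase. And for the final pair, from B3LYP-D3(BJ)/def2-SVP to ωB97X-D/def2-TZVP//B3LYP-D3(BJ)/def2-SVP the barrier, counted from the separated molecules, rises by 6.9 kcal/mol; both barriers are in electronic energy in the gas phase.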